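Groups at the reacting atoms come first, read straight off the drawing of `C[C:5](=O)[CH2:1]/[C:4](O)=[N:8]/N>>C[C:5](=O)[C:4]1(O)[N:8](N)[CH2:1]1`: the reactant is an open chain in which the methylene carbon C1 stands between two carbons, C5 and C4. The class of this step gathers steps that start from one molecule, drawn from a public data set and recomputed at one level, in each of which, as here, a carbon-carbon bond forms, a carbon-nitrogen bond forms, a carbon-carbon bond breaks and a carbon-nitrogen double bond becomes a single bond. For the class it counts which bonds change and which of them share an atom, nothing else in the molecule; no member has more than 10 non-hydrogen atoms. C5 is the ketone carbon of the chain: it carries the carbonyl oxygen and a methyl group, and its remaining bond goes to C1. C1 bears two hydrogens beyond its bonds to C5 and C4. C4 carries a hydroxyl group and is double-bonded to N8, and N8 in turn carries an amino group. Now the changes. C1-C5 breaks. A new bond C4-C5 forms, which joins the ketone carbon to C4. A new bond C1-N8 forms as well, and C4-N8 drops to a single bond. At the saddle point the reacting atoms C1, C5, C4 and N8 form a ring of four atoms. The product `C[C:5](=O)[C:4]1(O)[CH2:1][N:8]1N` is new in its three-membered ring of C1, C4 and N8: C4 now bears the hydroxyl group and the acetyl group, and N8 bears the amino group. One level throughout, B3LYP-D3(BJ)/def2-SVP, gas phase, geometries and harmonic frequencies included; in this class one molecule passes through the saddle point; each barrier is taken from the minimum at the reactant end of the path. Vibrations keep half a quantum each even at absolute zero: the zero-point energy; its change on the way to the saddle point goes into the barrier. This step's barrier: 85.9 kcal/mol in electronic energy, 83.2 kcal/mol with zero-point energy; the correction is -2.7 kcal/mol. Four in five of 99 counted steps of the class show a correction from -3.3 kcal/mol to -1.5 kcal/mol, median -2.4 kcal/mol; this step's correction lies inside that range. The rule to carry over: electronic barrier less 2.4 kcal/mol gives the barrier with zero-point energy, within 0.9 kcal/mol for at least four in five counted steps. For this step the median correction gives 83.5 kcal/mol, the computed barrier 83.2 kcal/mol: a gap of 0.3 kcal/mol, inside the margin.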